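A: Here is the step: `C[S@:8]([CH2:5][CH:3]=[CH2:7])=[N:1]S(=O)(=O)c1ccccc1Cl>>C[S:8][N:1](S(=O)(=O)c1ccccc1Cl)[CH2:7][CH:3]=[CH2:5]`. The bond C7-N1 has to form and the bond C5-S8 has to break.

B: And the three carbons between those two bonds?

A: C3-C5 gains double-bond character and C7-C3 drops to a single bond, as does N1-S8. The methyl group stays on S8, and the chlorophenyl sulfonyl group stays on N1. The step drawn here, read from left to right, is a [2,3] rearrangement of an allyl sulfilimine to an N-allyl sulfenamide.

B: Which structures are we working from?

A: The saddle point and the minima on both sides were optimised at B3LYP-D3(BJ)/def2-SVP. Every other level is a single point on those geometries.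

B: What, then, is open? What does going from the geometry's own level to each other level do to the barrier? And what becomes of the reaction energy?

A: Let us fix the convention for those questions: energies are given in electronic energy at B3LYP-D3(BJ)/def2-SVP in the gas phase and a barrier is counted from the reactant at its lowest located minimum, unless something else is named.

B: Start with the dispersion term.

A: On that term, at B3LYP-D3(BJ)/def2-SVP, in electronic energy, the D3(BJ) dispersion term lowers the barrier, counted from the reactant at its lowest located minimum, by 3.0 kcal/mol.

B: Stay on the same basis set and take the next functional. What does that change do?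

A: For that move, set against B3LYP-D3(BJ)/def2-SVP, PBE0-D3(BJ)/def2-SVP//B3LYP-D3(BJ)/def2-SVP raises the barrier, counted from the reactant at its lowest located minimum, by 3.7 kcal/mol; both barriers are in electronic energy in the gas phase.

B: And the same functional on the other basis set?

A: For that move, set against B3LYP-D3(BJ)/def2-SVP, PBE0-D3(BJ)/def2-TZVP//B3LYP-D3(BJ)/def2-SVP raises the barrier, counted from the reactant at its lowest located minimum, by 7.8 kcal/mol; both barriers are in electronic energy in the gas phase.

B: Two functionals remain, both on that second basis set.

A: Taking them in turn, set against B3LYP-D3(BJ)/def2-SVP, M06-2X/def2-TZVP//B3LYP-D3(BJ)/def2-SVP raises the barrier, counted from the reactant at its lowest located minimum, by 9.6 kcal/mol; both barriers are in electronic energy in the gas phase. For the last one, set against B3LYP-D3(BJ)/def2-SVP, ωB97M-V/def2-TZVP//B3LYP-D3(BJ)/def2-SVP raises the barrier, counted from the reactant at its lowest located minimum, by 11.1 kcal/mol; both barriers are in electronic energy in the gas phase.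

B: Now the barriers themselves, in the same order. What do we start from?

A: The step has a barrier that comes to 10.7 kcal/mol in electronic energy above the reactant at its lowest located minimum at B3LYP-D3(BJ)/def2-SVP in the gas phase. Next to it stands a barrier that comes to 13.7 kcal/mol in electronic energy above the reactant at its lowest located minimum at B3LYP/def2-SVP//B3LYP-D3(BJ)/def2-SVP in the gas phase.

B: And the pair on the second functional?

A: The calculation shows a barrier that comes to 14.4 kcal/mol in electronic energy above the reactant at its lowest located minimum at PBE0-D3(BJ)/def2-SVP//B3LYP-D3(BJ)/def2-SVP in the gas phase. On the other basis set there is a barrier that comes to 18.5 kcal/mol in electronic energy above the reactant at its lowest located minimum at PBE0-D3(BJ)/def2-TZVP//B3LYP-D3(BJ)/def2-SVP in the gas phase.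

B: The last two?

A: That leaves a barrier that comes to 20.3 kcal/mol in electronic energy above the reactant at its lowest located minimum at M06-2X/def2-TZVP//B3LYP-D3(BJ)/def2-SVP in the gas phase. At the end of the row stands a barrier that comes to 21.8 kcal/mol in electronic energy above the reactant at its lowest located minimum at ωB97M-V/def2-TZVP//B3LYP-D3(BJ)/def2-SVP in the gas phase.

B: Now the reaction energies, level by level, in that order. Where does the row begin?

A: The step has a -28.0 kcal/mol reaction energy in electronic energy between the reactant and the product, each at its lowest located minimum at B3LYP-D3(BJ)/def2-SVP in the gas phase. Beside it stands a -27.5 kcal/mol reaction energy in electronic energy between the reactant and the product, each at its lowest located minimum at B3LYP/def2-SVP//B3LYP-D3(BJ)/def2-SVP in the gas phase. The pair on the second functional brings a -27.4 kcal/mol reaction energy in electronic energy between the reactant and the product, each at its lowest located minimum at PBE0-D3(BJ)/def2-SVP//B3LYP-D3(BJ)/def2-SVP in the gas phase. Its partner brings a -16.6 kcal/mol reaction energy in electronic energy between the reactant and the product, each at its lowest located minimum at PBE0-D3(BJ)/def2-TZVP//B3LYP-D3(BJ)/def2-SVP in the gas phase. Then comes a -20.0 kcal/mol reaction energy in electronic energy between the reactant and the product, each at its lowest located minimum at M06-2X/def2-TZVP//B3LYP-D3(BJ)/def2-SVP in the gas phase. The row closes with a -19.1 kcal/mol reaction energy in electronic energy between the reactant and the product, each at its lowest located minimum at ωB97M-V/def2-TZVP//B3LYP-D3(BJ)/def2-SVP in the gas phase.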